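`C[C@H]1[C@H](C=O)[C@@H:3]2[CH:7]=[N:2][C@@:9]1(C)[N:8]=[N:4]2>>C[C@H]1[C@H](C=O)[CH:3]=[CH:7][N:2]=[C:9]1C.[N:4]#[N:8]`

`C[C@@H]1[C@@H](C)[C@H:3]2[CH:7]=[N:2][C@:9]1(C)[N:8]=[N:4]2>>C[C@@H]1[C@@H](C)[CH:3]=[CH:7][N:2]=[C:9]1C.[N:4]#[N:8]`

One class holds both reactions shown: taken from left to right as drawn, either one is a retro-Diels-Alder loss of dinitrogen from the bridged adduct of an azine and an alkene or allene.

The single change between the two structures is one group on one ring carbon: the formyl member carries a formyl group there, the methyl member a methyl group. On the left-hand side of each reaction stands one bridged bicyclic molecule with C3 and C9 as its bridgeheads; three two-atom bridges link them, namely N4-N8, C7-N2 and a pair of saturated carbons. On the right-hand side stand two molecules: a six-membered ring that holds C3, C7, N2 and C9, and dinitrogen, made of N4 and N8. In both members C9-N8 breaks and N4-C3 breaks. C7-N2 drops to a single bond, C3-C7 rises to a double bond, and C9-N2 rises to a double bond. N8-N4 is drawn double on the left-hand side and triple on the right-hand side. The changed group stands on the saturated carbon bonded to C3, next to an atom whose bonds change, on both sides of each reaction. On the left-hand side C3 is a bridgehead there; on the right-hand side it is one end of the C3-C7 double bond.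

Lower means further towards the negative; at 1.0 kcal/mol or less apart, two reaction energies are too close to call; either member's reaction energy is a difference between the separate, relaxed molecules of the two sides: right-hand side less left-hand side; the same structures, optimised at B3LYP-D3(BJ)/def2-SVP, are used for both kinds of energy, and the harmonic frequencies come from that level; the four reaction energies are computed at B3LYP-D3(BJ)/def2-SVP for the gas phase; each free energy is that of ideal gases at 1 atm and 298.15 K; both reactions split one molecule into two; the entropy gained with the new free motion enters only the free energy, with a minus sign.

In electronic energy the reaction energy of the formyl member is -33.2 kcal/mol and that of the methyl member -31.5 kcal/mol; the difference comes to 1.7 kcal/mol, and the lower value belongs to the formyl member.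

In free energy the formyl member shows a reaction energy of -48.3 kcal/mol, the methyl member one of -46.7 kcal/mol; the formyl member's reaction energy is the lower of the two, by 1.6 kcal/mol.

On paper, the methyl member's reaction forwards and the formyl member's backwards add up to an exchange, whose energy is the methyl member's reaction energy less the formyl member's.

On going from electronic energy to free energy the reaction energy of the formyl member shifts by -15.1 kcal/mol, the one of the methyl member by -15.2 kcal/mol; that takes the difference from +1.7 kcal/mol to +1.6 kcal/mol: a change of 0.1 kcal/mol.

The count for this class covers 416 pairs built from 385 reactions: the median shift of a reaction energy is 15.3 kcal/mol in size, the median change of a difference 0.2 kcal/mol; eight in ten differences change by 0.4 kcal/mol or less; for the 191 pairs that can be ranked in electronic energy, the ranking in free energy is the same in 174, reversed in none and too close to call in 17; this pair is one of the pairs counted for the class.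

Looking ahead to the next pair of this class, the difference in electronic energy is kept as the estimate in free energy, with 0.4 kcal/mol either way covering eight cases out of ten; of the 191 ranked pairs the ranking survives in 174; for a single reaction energy the median shift is 15.3 kcal/mol: at least twice a difference's 0.2 kcal/mol; the counts compare one setting with the other and give no verdict on the harmonic treatment.

For this pair the rule is off by 0.1 kcal/mol, a miss within the 0.4 kcal/mol that covers eight pairs in ten; the ranking is the same both times: the formyl member lies lower in electronic energy and in free energy.

How often such an estimate holds was counted on some computed cases of the class; for further cases it may hold less often.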